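Two molecules meet here, and they can meet in two ways. The starting structures are the same for both paths: the nitrile oxide `[CH:7]#[N+:8][O-:1]` and the cyclic enone `CO[C:5]1=[CH:2]CCCC1=O`, a six-membered ring with a ketone, a methoxy group on C5 and one hydrogen on C2. The three-atom unit C7, N8, O1 has to add across the double bond C5-C2, and its two ends can be paired with that bond's two carbons in two ways.

Path 1 forms C7-C5 and O1-C2: `[CH:7]#[N+:8][O-:1].CO[C:5]1=[CH:2]CCCC1=O>>CO[C@:5]12C(=O)CCC[C@H:2]1[O:1][N:8]=[CH:7]2`. Path 2 reverses the pairing and forms C7-C2 and O1-C5: `[CH:7]#[N+:8][O-:1].CO[C:5]1=[CH:2]CCCC1=O>>CO[C@:5]12C(=O)CCC[C@H:2]1[CH:7]=[N:8][O:1]2`. Either way C5-C2 drops to a single bond, C7-N8 drops from a triple to a double bond, and a new five-membered ring appears, fused to the six-membered one, with C7, N8 and O1 in it. The ketone carbon and the three methylene groups stay outside the new ring. What differs is where the oxygen ends up. In path 1, O1 sits on the carbon bearing hydrogen. In path 2, O1 sits on C5, which then holds two oxygens beside the ketone.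

A drawing shows where each bond must end up, and it shows nothing about the moment of crossing. What has to be known, then? How far have the new bonds come at each transition state? How high is each barrier, and which path has the lower one? What energy does each reaction release?

Take path 1. The reacting atoms at its transition state form a five-membered ring. The optimised structure has lengths of 2.13 Å for C7-C5 and 2.26 Å for O1-C2 at the transition state of path 1. Lengths give distance; how far each bond has changed needs a second measure. Here the bond orders are of Wiberg's kind, in the IAO basis, at B3LYP-D3(BJ)/def2-SVP. On that scale, C7-C5 stands at 34% of its change in bond order at the transition state of path 1, and O1-C2 stands at 29% of its change in bond order.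

The same two measures are wanted for path 2. Its transition state also has a five-membered ring of reacting atoms, with lengths of 2.20 Å for C7-C2 and 2.66 Å for O1-C5 at the transition state of path 2. Turning to bond order, C7-C2 stands at 29% of its change in bond order, while O1-C5 stands at 11% of its change in bond order.

Now the heights. What follows is electronic energy at ωB97M-V/def2-TZVP on geometries from B3LYP-D3(BJ)/def2-SVP in the gas phase wherever nothing else is named, with each barrier counted from the separated molecules. How much separates the two saddle points? In the calculation, going from path 2 to path 1 raises the barrier in electronic energy above the separated molecules at ωB97M-V/def2-TZVP//B3LYP-D3(BJ)/def2-SVP in the gas phase by 5.1 kcal/mol, from 12.2 kcal/mol to 17.3 kcal/mol. On these barriers, path 2 is favoured over path 1, of the paths computed.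

What sets the two transition states apart? A sceptic begins with their place between the starting molecules and the ring products. The transition state is early in both paths. Within path 2, which of the two new bonds has come further? At the transition state of path 2, C7-C2 is further along than O1-C5.

The products differ as well: one ring system has O1 on C2, the other has O1 on C5. What energy does each reaction come to? Set side by side, the reaction energy in electronic energy between the separate, relaxed molecules of the two sides at ωB97M-V/def2-TZVP//B3LYP-D3(BJ)/def2-SVP in the gas phase on path 1, -41.4 kcal/mol, is higher than that on path 2, -49.2 kcal/mol.

One more thing has to be asked: how far does the gap between the barriers hang on the level of theory? For the method that produced the geometries, the barrier in electronic energy above the separated molecules at B3LYP-D3(BJ)/def2-SVP in the gas phase on path 1, 13.2 kcal/mol, is higher than that on path 2, 5.3 kcal/mol.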